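Student: What does this step do to its atoms, and how high is its barrier?

Tutor: Let us start from the groups on the reacting atoms, as the drawing has them: `CC(=O)[N-:6][N+:2](C)=[CH2:4].C1CC1[CH:7]=[CH2:5]>>CC(=O)[N:6]1[N:2](C)[CH2:4][CH2:5][C@@H:7]1C1CC1`. As drawn, from left to right, this step is a 1,3-dipolar cycloaddition of an azomethine imine to an alkene. The azomethine imine has a methylene end, C4, double-bonded to N2, which carries a methyl group and the formal positive charge. N2 is joined to N6, which carries the formal negative charge and an acetyl group. In the alkene, C5 is a methylene end, and C7 bears one hydrogen and a cyclopropyl group. Two bonds form: C4-C5 between the two methylene ends, and N6-C7 between the nitrogen bearing the acetyl group and the carbon bearing the cyclopropyl group. C4-N2 drops to a single bond, and C5-C7 drops to a single bond. The product, `CC(=O)[N:6]1[C@@H:7](C2CC2)[CH2:5][CH2:4][N:2]1C`, carries no formal charges. Its new five-membered ring runs N6, N2, C4, C5, C7. C7 is a stereocentre there, holding N6, C5, the cyclopropyl group and one hydrogen.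

The level is B3LYP-D3(BJ)/def2-SVP throughout, and the kind of energy is electronic; the structures are the gas-phase ones throughout, and a solvent model is laid on them in single-point calculations; as its zero a barrier has the separated molecules. This step's barrier is 5.7 kcal/mol in the gas phase and 6.5 kcal/mol in a conductor-like polarizable continuum model of toluene; the shift with the change of medium is +0.8 kcal/mol. Across the 222 steps counted in this class, the shifts centre on a median of +1.6 kcal/mol, with eight of ten inside +0.8 kcal/mol to +2.6 kcal/mol; this step belongs to those counted and lies at the lower edge of that span. As for a further step of this class, add 1.6 kcal/mol to its barrier in the gas phase to estimate the one in the conductor-like model of toluene, in most cases within 1.0 kcal/mol, the span's greatest distance from the median; the margin is on the shift alone, not on how true the continuum model is; more than half of the median shift is margin here (1.0 kcal/mol of 1.6 kcal/mol): the direction carries to a further step, the size much less so. This step's barrier by the rule is 5.7 kcal/mol plus 1.6 kcal/mol, which is 7.3 kcal/mol; the barrier computed in the conductor-like model of toluene is 6.5 kcal/mol; the gap, 0.8 kcal/mol, lies inside the margin; the barrier in the gas phase, left as it is, lies just as far from the value computed in the conductor-like model of toluene, 0.8 kcal/mol.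

How often such an estimate holds was counted on some computed cases of the class; for further cases it may hold less often.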